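`O=[C:8]=[C:2](F)F.FC(F)[C:7]#[C:9]C(F)(F)F`

Let's fix our eyes on one position: the group on C7 of the alkyne. Six groups are tried there: difluoromethyl, ethyl, cyclobutyl, propyl, cyanomethyl and isobutyl. Everything else stays the same from member to member. Here is the reaction as drawn for the difluoromethyl member: `O=[C:8]=[C:2](F)F.FC(F)[C:7]#[C:9]C(F)(F)F>>O=[C:8]1[C:2](F)(F)[C:7](C(F)F)=[C:9]1C(F)(F)F`.

What do all six share? Two bonds form, C2-C7 and C8-C9, and both run between the two reactants. C2-C8, double in `O=[C:8]=[C:2](F)F`, drops to a single bond. C9-C7 is a triple bond in the alkyne and a double bond in the product. Count the atoms of the new ring in `O=[C:8]1[C:9](C(F)(F)F)=[C:7](C(F)F)[C:2]1(F)F` and you get four. C8 keeps its oxygen, C2 keeps its two fluorines, and C9 keeps its trifluoromethyl group.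

Where does the varied group sit relative to all this? It is bonded directly to C7, a reacting atom and one end of the new C2-C7 bond. Across the triple bond, C9 carries the trifluoromethyl group in every member.

How do the six sort as drawn? In each, the atom bonded to C7 is a carbon. Now look one atom further out. Ethyl, propyl and isobutyl are open chains of carbon and hydrogen, each joined to C7 through a methylene carbon, and isobutyl carries its branch on the carbon next to that methylene. Cyclobutyl is also pure carbon and hydrogen, but it joins through a carbon of its own four-membered ring, as you see in `FC(F)(F)[C:9]#[C:7]C1CCC1`. The other two form a set of their own: the carbon on C7 bears two fluorines in `FC(F)C#CC(F)(F)F` and a cyano group in `N#CCC#CC(F)(F)F`. Keep those two sets in mind.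

Now the questions. How high is the barrier for each group? What else changes from member to member? And how far have the new bonds come at the top of the climb?

Keep one thing in mind for the energies: what follows is electronic energy at ωB97M-V/def2-TZVP on geometries from B3LYP-D3(BJ)/def2-SVP in the gas phase, with each barrier counted from the complex of the two partners, wherever nothing else is named.

How high, then? In rising order of the barrier in electronic energy above the complex of the two partners at ωB97M-V/def2-TZVP//B3LYP-D3(BJ)/def2-SVP in the gas phase: the cyclobutyl member, 11.0 kcal/mol, and the isobutyl member, 11.3 kcal/mol, and the ethyl member, 11.6 kcal/mol, and the propyl member, 11.6 kcal/mol, about the same; the cyanomethyl member, 16.4 kcal/mol, and the difluoromethyl member, 16.5 kcal/mol, about the same. That leaves you with a range of 5.5 kcal/mol between the lowest and the highest value of the barrier in electronic energy above the complex of the two partners at ωB97M-V/def2-TZVP//B3LYP-D3(BJ)/def2-SVP in the gas phase in the series. Alongside it stands a range of 4.5 kcal/mol between the lowest and the highest value of the barrier in electronic energy above the complex of the two partners at B3LYP-D3(BJ)/def2-SVP in the gas phase in the series.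

You have the barriers, so hold them in view and take one other quantity at a time. Begin with the reaction energy. What does each member give from one end of the path to the other? Start with a reaction energy of -69.9 kcal/mol in electronic energy between the minima at the two ends of the path at ωB97M-V/def2-TZVP//B3LYP-D3(BJ)/def2-SVP in the gas phase for the difluoromethyl member. Next comes a reaction energy of -70.8 kcal/mol in electronic energy between the minima at the two ends of the path at ωB97M-V/def2-TZVP//B3LYP-D3(BJ)/def2-SVP in the gas phase for the ethyl member. Then you meet a reaction energy of -70.6 kcal/mol in electronic energy between the minima at the two ends of the path at ωB97M-V/def2-TZVP//B3LYP-D3(BJ)/def2-SVP in the gas phase for the cyclobutyl member. After that stands a reaction energy of -70.9 kcal/mol in electronic energy between the minima at the two ends of the path at ωB97M-V/def2-TZVP//B3LYP-D3(BJ)/def2-SVP in the gas phase for the propyl member. The calculation continues with a reaction energy of -69.9 kcal/mol in electronic energy between the minima at the two ends of the path at ωB97M-V/def2-TZVP//B3LYP-D3(BJ)/def2-SVP in the gas phase for the cyanomethyl member. The remaining group brings a reaction energy of -71.0 kcal/mol in electronic energy between the minima at the two ends of the path at ωB97M-V/def2-TZVP//B3LYP-D3(BJ)/def2-SVP in the gas phase for the isobutyl member.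

Now a distance. How far apart are C2 and C7 at the transition state? The optimised structures have C2-C7 measuring 2.83 Å at the transition state of the difluoromethyl member and C2-C7 measuring 2.84 Å at the transition state of the ethyl member. You then read C2-C7 measuring 2.86 Å at the transition state of the cyclobutyl member and C2-C7 measuring 2.86 Å at the transition state of the propyl member. The remaining two have C2-C7 measuring 2.82 Å at the transition state of the cyanomethyl member and C2-C7 measuring 2.86 Å at the transition state of the isobutyl member.

What about the bonds themselves? Here bond orders are Wiberg bond orders in the IAO basis, at B3LYP-D3(BJ)/def2-SVP. Where on the path does the saddle point stand? The transition state is early in all six members.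

Which of the two new bonds has come further? At the transition state of the difluoromethyl member, C8-C9 is further along than C2-C7. In numbers, C2-C7 has made 11% of its change in bond order at the transition state of the difluoromethyl member, and C8-C9 has made 33% of its change in bond order. Put the question to an open chain: C2-C7 has made 8% of its change in bond order at the transition state of the ethyl member, and C8-C9 has made 31% of its change in bond order. And with the cyano group in place, C2-C7 has made 10% of its change in bond order at the transition state of the cyanomethyl member, and C8-C9 has made 34% of its change in bond order.

One last quantity: how evenly do the two bonds change across the six? In the calculation you find a synchronicity of 0.49 at the transition state of the difluoromethyl member and a synchronicity of 0.42 at the transition state of the ethyl member. Then come a synchronicity of 0.39 at the transition state of the cyclobutyl member and a synchronicity of 0.40 at the transition state of the propyl member. The remaining two show a synchronicity of 0.45 at the transition state of the cyanomethyl member and a synchronicity of 0.40 at the transition state of the isobutyl member.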